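`COC(=O)C[C:5]1([Br:6])[N:2]=[N:7]1>>COC(=O)C[C:5][Br:6].[N:2]#[N:7]`

`N#CC[C:5]1([Br:6])[N:2]=[N:7]1>>N#CC[C:5][Br:6].[N:2]#[N:7]`

One class holds both reactions shown: taken from left to right as drawn, either one is a loss of dinitrogen from a diazirine to a carbene.

The single change between the two: the methoxycarbonyl member carries a methoxycarbonyl group where the cyano member carries a cyano group. Left-hand side of each reaction: one molecule, with a three-membered ring of C5, N2 and N7, a double bond between N2 and N7, and Br6 on C5. Right-hand side of each: two molecules, dinitrogen made of N2 and N7, and the carbene, whose C5 holds two bonds, one to Br6 and one to a methylene carbon. Gone in both reactions: C5-N2 and C5-N7, and the ring with them. New on the right-hand side: a third bond between N2 and N7, drawn triple. Position of the changed group, the same on both sides: on that methylene carbon, next to C5, with one carbon between the group and C5.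

Two reaction energies within 1.0 kcal/mol of each other are too close to call; otherwise the more negative one is named as the lower; what is compared throughout is the electronic reaction energy at B3LYP-D3(BJ)/def2-SVP; right-hand side less left-hand side, taken between the separate, relaxed molecules of the two sides: that is either member's reaction energy; reactants and products keep their gas-phase structures, and the solvent model is applied to these in a single-point calculation.

In the gas phase the methoxycarbonyl member shows a reaction energy of 15.3 kcal/mol, the cyano member one of 13.7 kcal/mol; the difference comes to 1.6 kcal/mol, and the lower value belongs to the cyano member.

In a conductor-like polarizable continuum model of acetonitrile, 14.1 kcal/mol is computed as the reaction energy of the methoxycarbonyl member, 12.5 kcal/mol as that of the cyano member; the cyano member's reaction energy is the lower of the two, by 1.6 kcal/mol.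

The difference, the cyano member's reaction energy less the methoxycarbonyl member's, is itself a reaction energy: that of a formal exchange, the cyano member's reaction run forwards and the methoxycarbonyl member's run backwards.

The methoxycarbonyl member's reaction energy shifts by -1.2 kcal/mol between the gas phase and the conductor-like model of acetonitrile; the cyano member's shifts by -1.2 kcal/mol: the difference stays at -1.6 kcal/mol, the same to the tenth.

For this class the count runs over 75 pairs, which draw on 57 reactions: a reaction energy shifts by 1.6 kcal/mol in the median, a difference by 0.3 kcal/mol (sizes only); eight in ten differences change by 0.5 kcal/mol at most; for the 55 pairs that can be ranked in the gas phase, the ranking in the conductor-like model of acetonitrile is the same in 53, reversed in none and too close to call in 2; the pairs counted for the class include this pair.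

If a further pair from the class is to be judged, estimate the difference in the conductor-like model of acetonitrile by the one in the gas phase; eight times out of ten the two lie within 0.5 kcal/mol; in 53 of the 55 ranked pairs the lower member stays the same; one reaction energy alone shifts by 1.6 kcal/mol in the median, at least double the 0.3 kcal/mol of a difference; the accuracy of the continuum model is not what these counts test.

In this pair the difference is the same to the tenth at both settings, within the rule's 0.5 kcal/mol; and the cyano member keeps the lower reaction energy from the gas phase to the conductor-like model of acetonitrile.

How often such an estimate holds was counted on some computed cases of the class; for further cases it may hold less often.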